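Picture what the forecaster had on the desk: two drawn molecules, the list of bonds that change, and the question. It had no energy, no length and no optimised geometry. You are in the same position for the next few minutes, so look at the structures with me.

To fix the names, partner A is `O=c1o[cH:4][cH:7][cH:2][c:1]1Cl`, which bears C1, C2, C4 and C7, and partner B is `[CH:3]#[C:8]C(C)(C)C`, which bears C3 and C8. Partner A is a six-membered ring lactone with a chlorine on C1, the carbon next to the carbonyl group. Partner B is a terminal alkyne with a tert-butyl group on C8 and a hydrogen on C3. Which bonds are new? C1-C8 forms and C4-C3 forms, and the product `CC(C)(C)C1=C[C@H]2C=C[C@]1(Cl)C(=O)O2` is a bridged bicyclic lactone.

How did the forecaster get to a barrier? The forecaster reasoned that neither molecule is set up to push electrons into the other. It thought that the alkyne has only an alkyl group to offer, and that the ring would have to give up its delocalisation on the way to the saddle point. It expected the cost of joining two molecules out of their complex to come on top.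

What about the two new bonds? The forecaster argued that C8 and C1 are the loaded ends, since one carries the tert-butyl group and the other the chlorine and the carbonyl group. It expected repulsion between these groups to hold C1-C8 back. The C3 and C4 ends each carry a hydrogen, so the forecaster expected C4-C3 to be the shorter of the two at the saddle point. As for the position on the path, the forecaster judged that the transition state would be central.

Now the optimised structure, beginning with geometry. At the loaded end the saddle point has C1-C8 measuring 2.71 Å at the transition state. On that distance, the forecast of 2.50 Å for C1-C8 is 0.21 Å shorter than the calculated value. At the hydrogen-bearing end you find C4-C3 measuring 1.96 Å. The forecast of 2.20 Å for C4-C3 is 0.24 Å longer than the calculated value.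

How far have the bonds come? A word on the measure is needed here: the bond orders are of Wiberg's kind, in the IAO basis and the charges are IAO charges, at B3LYP-D3(BJ)/def2-SVP. By that measure C1-C8 has made 21% of its change in bond order at the transition state, and C4-C3 has made 47% of its change in bond order. The imaginary mode can be asked the same thing: of the stretching of the two forming bonds in the imaginary mode, C4-C3 makes up 86%. Across both bonds, on average the two forming bonds stand at 34% of their change in bond order at the transition state. Where on the path does that put the saddle point? The blind forecast that the transition state would be central does not hold: this is an early transition state.

Energies come next, and they need a convention: what follows is free energy (low modes after Grimme, 1 M) at ωB97M-V/def2-TZVP on geometries from B3LYP-D3(BJ)/def2-SVP in the gas phase wherever nothing else is named, with each barrier counted from the complex of the two partners. What does it cost to bend each molecule into shape? In the calculation, the electronic distortion energy of partner B at B3LYP-D3(BJ)/def2-SVP in the gas phase, 16.0 kcal/mol, is smaller than that of partner A, 19.7 kcal/mol. Against that cost stands an electronic interaction energy of -18.2 kcal/mol between the two distorted partners at the transition state at B3LYP-D3(BJ)/def2-SVP in the gas phase. The product side of the path closes with a reaction energy of -23.9 kcal/mol in free energy (low modes after Grimme, 1 M) between the minima at the two ends of the path at ωB97M-V/def2-TZVP//B3LYP-D3(BJ)/def2-SVP in the gas phase. And how high is the climb? The computed answer is a 31.1 kcal/mol barrier in free energy (low modes after Grimme, 1 M) above the complex of the two partners at ωB97M-V/def2-TZVP//B3LYP-D3(BJ)/def2-SVP in the gas phase. For the height, the blind forecast of 28.0 kcal/mol for the barrier in free energy (low modes after Grimme, 1 M) above the complex of the two partners at ωB97M-V/def2-TZVP//B3LYP-D3(BJ)/def2-SVP in the gas phase lies 3.1 kcal/mol under the calculated value.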